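What must change in `CCC[N+:8](=[CH2:5])[B-:6](F)(F)[CH2:2]/[CH:4]=[CH:3]/C>>CCC[N:8]([CH2:5][C@@H:3](C)[CH:4]=[CH2:2])[B:6](F)F`, where C3-C5 has to be made and C2-B6 has to be broken?

As drawn, from left to right, this step is a transfer of the allyl group from boron to the imine carbon within the adduct of an allylborane with an imine, over a ring of six, giving an aminoborane.

The adduct carries a formal positive charge on N8 and a formal negative charge on B6, and these two atoms are bonded to each other. N8 also holds a propyl group and is doubly bonded to C5, a methylene carbon. B6 holds two fluorines and C2, the methylene end of the allyl chain. In that chain C4 stands between C2 and C3, the double bond joins C3 and C4, and C3 bears a methyl group, drawn trans to C2 across that double bond. The new bond joins C3 to C5. N8-C5 drops to a single bond. C3-C4 drops to a single bond, and C4-C2 rises to a double bond. The product carries no formal charges. In it N8 holds the propyl group, C5 and B6, and B6 has three neighbours: N8 and the two fluorines. C3 is now a stereocentre, with a hydrogen, the methyl group, C4 and C5 around it.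

Each barrier stands above the reactant at its lowest located minimum; no structure was relaxed in a solvent model: each such model acts on the gas-phase geometries as they are; one level serves throughout, B3LYP-D3(BJ)/def2-SVP, and the energies are electronic. The transition state computed for this step is a boat. For this step a barrier of 11.6 kcal/mol in the gas phase stands beside one of 13.4 kcal/mol in a conductor-like polarizable continuum model of toluene, and the shift is +1.8 kcal/mol. With 192 steps of this class counted, the shifts centre on a median of +1.1 kcal/mol, with eight of ten inside +0.6 kcal/mol to +1.8 kcal/mol; this step is one of the counted; it lies at the upper edge of that span. For a further step that belongs to this class, add 1.1 kcal/mol to its barrier in the gas phase to estimate the one in the conductor-like model of toluene, plus or minus 0.7 kcal/mol, the farthest that the span runs from its median; the margin takes up the spread of the shift: how near a continuum model comes to a real solvent is another matter; at 0.7 kcal/mol the margin is over half of the median's 1.1 kcal/mol: the rule says which way the barrier shifts rather than how far. Taking this step as the case, 11.6 kcal/mol plus 1.1 kcal/mol is 12.7 kcal/mol, and the calculation in the conductor-like model of toluene has 13.4 kcal/mol, a distance of 0.7 kcal/mol, inside the margin; with nothing added the gap would be 1.8 kcal/mol.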